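As drawn, the imine `C[N:7]=[CH2:9]` carries a methyl group on N7, and C9, the other atom of its double bond, is a methylene end. The second molecule, the formamidine `[H]/N=[CH:1]\[NH2:8]`, has C1 bearing one hydrogen, an imino group and the amino nitrogen N8, which carries two hydrogens. The step reads `C[N:7]=[CH2:9].[H]/N=[CH:1]\[NH2:8]>>[H]/N=[CH:1]\[N:7](C)[CH2:9][NH2:8]`. A class here gathers steps in which the same bonds change; in this step two carbon-nitrogen bonds form, a carbon-nitrogen bond breaks and a carbon-nitrogen double bond becomes a single bond; its fellow members are steps that start from two molecules, from a public data set, recomputed here. The class takes in which changing bonds share an atom and leaves out all else in a structure; in size the members go up to 10 non-hydrogen atoms.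

Each molecule brings one carbon and one nitrogen to the exchange: C9 and N7 from the imine, C1 and N8 from the formamidine. The amino nitrogen N8 bonds to the methylene end, and C9-N8 forms. The methyl-bearing nitrogen N7 bonds to the formamidine carbon, and N7-C1 forms. N8-C1 breaks, and C9-N7 drops to a single bond. At the saddle point the reacting atoms C1, N8, C9 and N7 form a ring of four atoms. Two molecules enter the step and one leaves it, `[H]/N=[CH:1]\[N:7](C)[CH2:9][NH2:8]`. In this product C1 bears N7 in place of N8; N7 bears C1, C9 and the methyl group; and C9 bears the amino group N8 beside its two hydrogens.

In this class two molecules meet at the saddle point; its barriers here are measured from the separated molecules, at B3LYP-D3(BJ)/def2-SVP, on that level's own geometries and harmonic frequencies, each gas ideal at 1 atm, 298.15 K. Three terms lead from the electronic barrier to the free energy of activation: zero-point energy, thermal enthalpy, and minus the temperature times the entropy, each as a change. This step's barrier: 49.5 kcal/mol in electronic energy, 63.2 kcal/mol in free energy; the correction is +13.7 kcal/mol. The entropy term alone comes to +13.2 kcal/mol: at the saddle point two molecules move as one unit, and free motion has turned into vibration. 102 of this class's steps give a median correction of +13.9 kcal/mol; their middle four fifths span +12.0 kcal/mol to +15.1 kcal/mol; the step told here lies inside that range. An estimate for a further step of the class: its electronic barrier and 13.9 kcal/mol on top, give or take 1.9 kcal/mol; at least four counted steps in five bear that out. Applied here the rule yields 63.4 kcal/mol, the calculation 63.2 kcal/mol; that leaves 0.2 kcal/mol, which is inside the margin.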